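Which bonds have to be made and which have to be broken between the named atoms of `[BH3-:7][NH3+:1].Cc1ccc(C[CH:3]=[O:5])cc1>>[BH2:7][NH2:1].Cc1ccc(C[CH2:3][OH:5])cc1`? The step drawn here, read from left to right, is a transfer of two hydrogens from an amine borane to a carbonyl group.

Two bonds form, H7-C3 and H1-O5, and two bonds break, B7-H7 and H1-N1. C3-O5 drops to a single bond.

Where does each transferred hydrogen start? The amine borane `[BH3-:7][NH3+:1]` has one bond between B7 and N1, and each of these two atoms bears three hydrogens. H7 is one of the three on B7, and H1 is one of the three on N1. As drawn, B7 carries a formal negative charge and N1 a formal positive charge. The two other hydrogens on each atom stay where they are on both sides of the arrow.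

What sits at the receiving end? In `Cc1ccc(C[CH:3]=[O:5])cc1`, C3 is the carbon of an aldehyde group: it is double-bonded to O5 and bears one hydrogen and a methylene group. That methylene group links C3 to a six-membered benzene ring, and a methyl group stands on the ring carbon opposite. O5 has no other bond. The ring, its methyl group and the methylene group appear in none of the bond changes.

What is new in the products? In the primary alcohol `Cc1ccc(C[CH2:3][OH:5])cc1`, C3 bears the former H7 as its second hydrogen, and O5 bears the former H1. In `[BH2:7][NH2:1]`, B7 and N1 each bear two hydrogens, a single line joins them as drawn, and neither atom shows a formal charge.

Electronic energies in the gas phase, barriers from the complex of the two partners; both levels on geometries from B3LYP-D3(BJ)/def2-SVP. From the separated molecules this step's barrier at B3LYP-D3(BJ)/def2-SVP reads -5.3 kcal/mol: the minus sign means that the saddle point lies below them; they first bind to a complex 15.1 kcal/mol below them, and from that complex the barriers here are counted. Keep basis-set superposition in mind: with a double-zeta basis, partners that sit close use each other's basis functions, so the complex and the saddle point both come out a few kcal/mol too low relative to the separated molecules.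

This step's barrier is 9.8 kcal/mol at B3LYP-D3(BJ)/def2-SVP and 11.5 kcal/mol at B3LYP-D3(BJ)/def2-TZVP: it moves by +1.7 kcal/mol. Its class, 155 steps computed alike, has a median of +1.4 kcal/mol for that change, with eight of ten from +0.7 kcal/mol to +1.9 kcal/mol: this step lies inside that span. A next step of this class computed alike: its barrier at B3LYP-D3(BJ)/def2-SVP plus the class's median, give or take 0.7 kcal/mol, is what to expect at B3LYP-D3(BJ)/def2-TZVP: it held in eight of ten or more of these steps. This step's own sum, 11.2 kcal/mol, misses its barrier at B3LYP-D3(BJ)/def2-TZVP by 0.3 kcal/mol: within the allowance; without the median added the miss is 1.7 kcal/mol; this step is one of the 155 steps counted.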